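`[H]/N=C(/N)[N@@H+:9]([O-:3])[CH:7]=C`

Bonds to make and break: C7-O3 forms and N9-C7 breaks in `[H]/N=C(/N)[N@@H+:9]([O-:3])[CH:7]=C>>[H]/N=C(/N)[NH:9][O:3][CH:7]=C`. The class of this step gathers steps that start from one molecule, drawn from a public data set and recomputed at one level, in each of which, as here, a carbon-oxygen bond forms and a carbon-nitrogen bond breaks. Membership goes by the changing bonds and by which of them share an atom, not by what else the molecule bears; the largest member has 10 non-hydrogen atoms.

The reactant is a neutral molecule with two formal charges on neighbouring atoms: N9 is positive and O3 is negative. N9 has four neighbours: O3, C7, one hydrogen and the carbon of an amidine group, a carbon that carries an imino group and an amino group. O3 is bonded to N9 alone and has no hydrogen. C7 belongs to a vinyl group: it bears one hydrogen and is doubly bonded to a methylene end. Both C7 and O3 are attached to N9 in the reactant, which puts them one atom apart, and the two changing bonds share C7. The vinyl group is the part that moves, from nitrogen to oxygen. In the product, C7 is attached to O3 where the reactant had it attached to N9. O3 now has two neighbours, N9 and C7, and no formal charge. N9 has three neighbours and no formal charge either, and the molecule is now an oxygen-vinyl derivative of an amidine nitrogen.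

One level throughout, B3LYP-D3(BJ)/def2-SVP, gas phase, geometries and harmonic frequencies included; in this class one molecule passes through the saddle point; each barrier is taken from the minimum at the reactant end of the path. Vibrations keep half a quantum each even at absolute zero: the zero-point energy; its change on the way to the saddle point goes into the barrier. This step's barrier goes from 33.0 kcal/mol in electronic energy to 31.4 kcal/mol with zero-point energy: by -1.6 kcal/mol. The class is counted over 137 steps: their median correction is -2.1 kcal/mol, and four in five of them fall between -2.7 kcal/mol and -0.9 kcal/mol; the step told here lies inside that range. To estimate a further step of this class, take 2.1 kcal/mol off its electronic barrier and expect to be within 1.2 kcal/mol, as for at least four in five counted steps. Checked on this step itself: 30.9 kcal/mol from the rule, 31.4 kcal/mol from the calculation, a distance of 0.5 kcal/mol, inside the margin.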